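`C[C:7](=[O:10])[CH:4]=[C:3]=[O:1].[CH2:9]=[O:2]>>C[C:7]1=[CH:4][C:3](=[O:1])[O:2][CH2:9][O:10]1`

`C[C:7](=[O:10])[CH:4]=[C:3]=[O:1].COC[CH:9]=[O:2]>>COC[C@H:9]1[O:10][C:7](C)=[CH:4][C:3](=[O:1])[O:2]1`

One class holds both reactions shown: taken from left to right as drawn, either one is a [4+2] cycloaddition of an alpha-oxoketene with a carbonyl compound to a 1,3-dioxin-4-one.

One swap separates the two drawings: a hydrogen on C9 in the hydrogen member is a methoxymethyl group in the methoxymethyl member. Left-hand side, for both members: two separate molecules. One is the alpha-oxoketene, with O10 double-bonded to C7 and C4 double-bonded to C3. The other is the carbonyl partner, with its double bond between C9 and O2: formaldehyde in the hydrogen member, methoxyacetaldehyde in the methoxymethyl member. Right-hand side: one molecule built around a six-membered ring. Going round it: C7, C4, C3, O2, C9, O10, back to C7. New on the right are O10-C9 and C3-O2. No bond breaks outright. O10-C7 drops to a single bond, C4-C3 drops to a single bond, and C9-O2 drops to a single bond. C7-C4 rises to a double bond. On the left C9 is the carbonyl carbon of the partner; on the right it is the ring carbon between O2 and O10. On both sides the changed group stands directly on this atom, whose bonds change. The group's methylene carbon is the atom bonded to C9, and its methoxy oxygen has that one carbon between it and C9.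

Lower means more negative or less positive, and a lower member is named only where the two differ by more than 1.0 kcal/mol; only the medium changes; the reaction energies stay electronic and at B3LYP-D3(BJ)/def2-SVP; one definition serves both members: right-hand side less left-hand side, taken between the separate, relaxed molecules of the two sides; the structures of reactants and products were optimised once, in the gas phase, and both media use them. In the gas phase the reaction energy of the hydrogen member is -36.9 kcal/mol and that of the methoxymethyl member -35.3 kcal/mol: the hydrogen member is lower in reaction energy by 1.6 kcal/mol. In a conductor-like polarizable continuum model of toluene, -36.5 kcal/mol is computed as the reaction energy of the hydrogen member, -33.7 kcal/mol as that of the methoxymethyl member; the two differ by 2.8 kcal/mol, with the hydrogen member the lower. Run the methoxymethyl member's reaction forwards and the hydrogen member's backwards, on paper: the energy of that exchange is the methoxymethyl member's reaction energy less the hydrogen member's. The step from the gas phase to the conductor-like model of toluene changes the reaction energy of the hydrogen member by +0.4 kcal/mol and that of the methoxymethyl member by +1.6 kcal/mol: the difference goes from +1.6 kcal/mol to +2.8 kcal/mol, a change of 1.2 kcal/mol. Within the class (824 counted pairs from 468 reactions), a pair's difference changes by a median of 0.3 kcal/mol, against 0.9 kcal/mol for a reaction energy alone, both as sizes; in eight pairs out of ten the change is 0.6 kcal/mol or less; for the 551 pairs that can be ranked in the gas phase, the ranking in the conductor-like model of toluene is the same in 524, reversed in none and too close to call in 27; this pair was itself counted. If a further pair from the class is to be judged, take the difference as it stands in the gas phase and use that value in the conductor-like model of toluene: eight pairs out of ten stay within 0.6 kcal/mol; of the 551 ranked pairs the ranking survives in 524; one reaction energy alone shifts by 0.9 kcal/mol in the median, at least double the 0.3 kcal/mol of a difference; the accuracy of the continuum model is not what these counts test. The rule, applied to this pair, misses by 1.2 kcal/mol, outside the 0.6 kcal/mol allowed; the ranking is the same both times: the hydrogen member lies lower in the gas phase and in the conductor-like model of toluene.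

How often such an estimate holds was counted on some computed cases of the class; for further cases it may hold less often.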